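The bonds to be made and broken are read from the step as drawn: `C/[N+:7]([CH2-:6])=[CH:5]/C#N.C/[CH:3]=[CH:8]/C#N>>C[N:7]1[CH2:6][C@@H:3](C)[C@H:8](C#N)[C@H:5]1C#N`. The step drawn here, read from left to right, is a 1,3-dipolar cycloaddition of an azomethine ylide to an alkene. On the left stands the azomethine ylide `[CH2-:6]/[N+:7](C)=[CH:5]\C#N`, with a formal positive charge on N7 and a formal negative charge on its methylene end, C6. The other end of the ylide, C5, is joined to N7 by a double bond and bears a cyano group and one hydrogen. Its partner is the alkene `C/[CH:3]=[CH:8]/C#N`, drawn trans, with a methyl group on C3 and a cyano group on C8. Two bonds form: C5-C8 joins the cyano-bearing carbon of the ylide to the cyano-bearing carbon of the alkene, and C6-C3 joins the methylene end to the methyl-bearing carbon of the alkene. C8-C3 drops to a single bond. The double bond at N7 is single on the right, and the two formal charges are gone. No pair of atoms bonded on the left is parted on the right. The product `C[C@@H:3]1[CH2:6][N:7](C)[C@H:5](C#N)[C@H:8]1C#N` is one neutral molecule, built on a saturated five-membered ring of N7, C6, C3, C8 and C5. C3, C8 and C5 are stereocentres, each with its configuration drawn. Everything here is at B3LYP-D3(BJ)/def2-SVP in the gas phase, the geometries and harmonic frequencies too; throughout this class two molecules become one; both reaction energies are taken between the separate, relaxed molecules of the two sides, the reactant side's energy being taken off the product side's. In electronic energy the reaction energy is -50.9 kcal/mol, with zero-point energy -45.6 kcal/mol: this step's correction comes to +5.3 kcal/mol. Every vibration keeps some energy even at absolute zero, its zero-point energy; two molecules end as one, so free motion has turned into further vibrations, and the product side holds more zero-point energy. Across all classes, over 22,029 computed steps in which two molecules become one (none larger than 28 non-hydrogen atoms), the corrections have their median at +4.5 kcal/mol; +3.4 kcal/mol to +5.6 kcal/mol holds four in five; for a similar step of a class not counted here: add 4.5 kcal/mol to its electronic reaction energy; margin 1.1 kcal/mol. That margin comes from the classes counted, most of them cycloadditions, and holds less often outside them. In this class by itself 449 steps are counted: a median correction of +5.2 kcal/mol, with four in five from +4.6 kcal/mol to +6.3 kcal/mol; this step lies inside that range. On a further step of the class the estimate of the reaction energy with zero-point energy is its electronic reaction energy plus 5.2 kcal/mol, give or take 1.1 kcal/mol, as far as that range reaches from the median; it is the correction's spread that the margin measures: how accurate the reaction energy is at this level is another matter. For this step the count of molecules alone leads to -46.4 kcal/mol, the calculation to -45.6 kcal/mol: a gap of 0.8 kcal/mol, inside the count's margin of 1.1 kcal/mol. With the class's median instead, -50.9 kcal/mol plus 5.2 kcal/mol makes -45.7 kcal/mol, 0.1 kcal/mol away from the computed -45.6 kcal/mol, inside the class's margin of 1.1 kcal/mol; here the class's rule comes nearer. B3LYP-D3(BJ)/def2-SVP puts this step's electronic reaction energy too high: on the same geometries ωB97M-V/def2-TZVP gives -59.0 kcal/mol.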